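`CC(=O)c1ccc(/[CH:8]=[CH:6]\[CH2:7][O:9][C:5]#[N:3])cc1>>CC(=O)c1ccc([C@H:8]([CH:6]=[CH2:7])[N:3]=[C:5]=[O:9])cc1`

`CC(C)O/[CH:8]=[CH:6]\[CH2:7][O:9][C:5]#[N:3]>>CC(C)O[C@@H:8]([CH:6]=[CH2:7])[N:3]=[C:5]=[O:9]`

Taken from left to right as drawn, the one reaction is a [3,3]-sigmatropic rearrangement of an allylic cyanate or thiocyanate to an isocyanate or isothiocyanate and so is the other.

Both the 4-acetylphenyl member and the isopropoxy member have the same reacting skeleton on the left-hand side: a chain of three carbons, C7, C6 and C8, in which the methylene carbon C7 carries O9 and C6 is doubly bonded to C8, while O9 is bonded to C5 and C5 is triply bonded to N3. The right-hand side of each reaction is an isocyanate, with N3 bonded to C8 and a terminal vinyl group made up of C6 and C7. N3-C8 forms and O9-C7 breaks. C6-C8 drops to a single bond, and C7-C6 rises to a double bond. C5-O9 rises to a double bond, and N3-C5 drops from a triple to a double bond. The one group changed from one member to the other stands on C8. In the 4-acetylphenyl member it is a benzene ring bonded to C8 through one ring carbon, with the acetyl group further off, on the ring carbon opposite. In the isopropoxy member it is an isopropoxy group bonded to C8 through its oxygen. C8 is itself an atom whose bonds change, so the group sits directly on a reacting atom on both sides: on the left-hand side on the doubly bonded end of the chain, and on the right-hand side on the stereocentre that holds N3 and the vinyl group.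

A reaction energy is, for both members, the difference between the reactant and the product, each at its lowest located minimum, left-hand side subtracted from right-hand side; the four reaction energies are electronic energies, computed at B3LYP-D3(BJ)/def2-SVP; the structures of reactants and products were optimised once, in the gas phase, and both media use them; lower means further towards the negative; at 1.0 kcal/mol or less apart, two reaction energies are too close to call. In the gas phase the 4-acetylphenyl member shows a reaction energy of -27.4 kcal/mol, the isopropoxy member one of -25.0 kcal/mol; the two differ by 2.4 kcal/mol, with the 4-acetylphenyl member the lower. The reaction energies in a conductor-like polarizable continuum model of acetonitrile are -24.7 kcal/mol (the 4-acetylphenyl member) and -21.7 kcal/mol (the isopropoxy member): a difference of 3.0 kcal/mol, and the 4-acetylphenyl member lies lower. The difference, the isopropoxy member's reaction energy less the 4-acetylphenyl member's, is itself a reaction energy: that of a formal exchange, the isopropoxy member's reaction run forwards and the 4-acetylphenyl member's run backwards. The shifts from the gas phase to the conductor-like model of acetonitrile are +2.7 kcal/mol (the 4-acetylphenyl member) and +3.3 kcal/mol (the isopropoxy member); the difference between the two changes by 0.6 kcal/mol, from +2.4 kcal/mol to +3.0 kcal/mol. For 205 pairs from 147 reactions of the class, the median shift of a reaction energy is 2.8 kcal/mol in size, the median change of a difference 0.5 kcal/mol; eight in ten differences change by 1.0 kcal/mol or less; 151 pairs can be ranked in the gas phase, and in the conductor-like model of acetonitrile the ranking is unchanged in 136, reversed in none and lost, as too close, in 15; this pair is part of that count. For a pair of the class that was not counted, no correction is applied: the difference in the gas phase is taken over in the conductor-like model of acetonitrile, and eight times out of ten that misses by 1.0 kcal/mol or less; the ranking is kept in 136 of 151 ranked pairs; the 0.5 kcal/mol of a difference compares with 2.8 kcal/mol for a reaction energy on its own: at least double; the 1.0 kcal/mol reflects how the differences scatter, not how accurate the continuum model is. Held against that rule, this pair's difference changes by 0.6 kcal/mol, within the rule's 1.0 kcal/mol; the 4-acetylphenyl member stays the lower member, in the gas phase and in the conductor-like model of acetonitrile.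

How often such an estimate holds was counted on some computed cases of the class; for further cases it may hold less often.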